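Bonds to track in `C[C:3](=O)[O:9][N-:5][C:6](=[O:2])[C:8](C)(C)c1ccc(Br)cc1>>C[C:3](=O)[O-:9].C[C:8](C)(c1ccc(Br)cc1)[N:5]=[C:6]=[O:2]`: C8-N5 forms, C8-C6 breaks, N5-O9 breaks. C8 is the carbon with two methyl groups and the bromophenyl ring; in the reactant it is bonded to C6, in the product to N5. C6-N5 rises to a double bond. In the product, N5, C6 and O2 make up the isocyanate group. The formal negative charge starts on N5 and ends on O9, and O9 leaves with the acetyl carbon C3 as the carboxylate.

As drawn, from left to right, this step is a Lossen rearrangement of an O-acyl hydroxamate anion to an isocyanate and a carboxylate ion.

Open points for me. How high is the saddle point between these two ends? How far does that number move when only the energy method changes on the same structures? What does the surrounding medium do to it? And where does the step land?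

"The barrier" can mean several numbers for one saddle point, so I pin down the convention. For these notes, the level is ωB97M-V/def2-TZVP//B3LYP-D3(BJ)/ma-def2-SVP (with p functions on hydrogen) in a conductor-like polarizable continuum model of water, the energies are given in electronic energy and a barrier is counted from the reactant at its lowest located minimum, unless something else is named; the geometries were optimised in that medium too.

The saddle point of this step comes with a 30.9 kcal/mol barrier at ωB97M-V/def2-TZVP//B3LYP-D3(BJ)/ma-def2-SVP (with p functions on hydrogen) in a conductor-like polarizable continuum model of water, in electronic energy, above the reactant at its lowest located minimum.

Next, the same geometries with different energy methods. Level after level on the same structures (the saddle point and the minima on both sides, from B3LYP-D3(BJ)/ma-def2-SVP (with p functions on hydrogen)), the barrier in electronic energy above the reactant at its lowest located minimum in a conductor-like polarizable continuum model of water reads 24.8 kcal/mol at B3LYP-D3(BJ)/ma-def2-SVP (with p functions on hydrogen), 21.9 kcal/mol at B3LYP-D3(BJ)/def2-TZVP, 32.0 kcal/mol at M06-2X/def2-TZVP and 30.9 kcal/mol at ωB97M-V/def2-TZVP. Whenever I quote this saddle point, the method goes beside the value.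

Last item on the barrier: the surrounding medium, with the structures held fixed. Three media to note here. Going from the gas phase to a conductor-like polarizable continuum model of dichloromethane at B3LYP-D3(BJ)/ma-def2-SVP (with p functions on hydrogen), both on the geometries optimised in a conductor-like polarizable continuum model of water, in electronic energy, lowers the barrier, counted from the reactant at its lowest located minimum, by 3.4 kcal/mol. For the second medium, going from the gas phase to a conductor-like polarizable continuum model of acetonitrile at B3LYP-D3(BJ)/ma-def2-SVP (with p functions on hydrogen), both on the geometries optimised in a conductor-like polarizable continuum model of water, in electronic energy, lowers the barrier, counted from the reactant at its lowest located minimum, by 3.9 kcal/mol. For the third, going from the gas phase to a conductor-like polarizable continuum model of water at B3LYP-D3(BJ)/ma-def2-SVP (with p functions on hydrogen), both on the geometries optimised in a conductor-like polarizable continuum model of water, in electronic energy, lowers the barrier, counted from the reactant at its lowest located minimum, by 4.0 kcal/mol.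

Now the end of the path, with the carboxylate and the isocyanate apart.

The step has a reaction energy of -36.6 kcal/mol at B3LYP-D3(BJ)/ma-def2-SVP (with p functions on hydrogen) in a conductor-like polarizable continuum model of water, in electronic energy, between the minima at the two ends of the path.

It also has a reaction energy of -31.6 kcal/mol at ωB97M-V/def2-TZVP//B3LYP-D3(BJ)/ma-def2-SVP (with p functions on hydrogen) in a conductor-like polarizable continuum model of water, in electronic energy, between the minima at the two ends of the path.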